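Among the named atoms of `C[C:3]([C:4](=O)[C:2](C)(CN)[CH3:5])=[CH2:8]>>C[C:3](=[C:4]=O)[CH3:8].C[C:2](CN)=[CH2:5]` stand the bonds that have to be made and broken: C8-H5 to be made, C5-H5 and C4-C2 to be broken. In this step, as in every member of its class, a carbon-hydrogen bond forms, a carbon-carbon bond breaks, a carbon-hydrogen bond breaks, two carbon-carbon single bonds become double bonds and a carbon-carbon double bond becomes a single bond; the members are steps that start from one molecule, all from two public data sets and recomputed here. The class takes in which changing bonds share an atom and leaves out all else in a structure; in size the members go up to 10 non-hydrogen atoms.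

The reactant `[CH2:8]=[C:3](C)[C:4](=O)[C:2](C)([CH3:5])CN` is an open-chain ketone. Its carbonyl carbon C4 bears the oxygen and two carbon neighbours, C3 and C2. C3 carries a methyl group and is joined by a double bond to the methylene end C8. C2 is a quaternary carbon: besides C4 it carries a methyl group, an aminomethyl group and C5, a second methyl group, one of whose hydrogens is H5. This hydrogen leaves C5 and lands on C8, at the far end of the double bond. At the saddle point the reacting atoms form a ring of six atoms. With C4-C2 broken, the one molecule comes apart into two. C3-C8 drops to a single bond, C3-C4 rises to a double bond, and C2-C5 rises to a double bond. The fragment holding C4 is the ketene `C[C:3]([CH3:8])=[C:4]=O`: C3 now bears two methyl groups, one of them C8, and C4 stands doubly bound to both C3 and oxygen. The fragment holding C2 is the amine `[CH2:5]=[C:2](C)CN`: C2 now bears a double bond to C5, a new methylene end, beside its methyl and aminomethyl groups.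

Geometries from B3LYP-D3(BJ)/def2-SVP; on them electronic energies in the gas phase, barriers from the minimum at the reactant end of the path. From B3LYP-D3(BJ)/def2-SVP to ωB97M-V/def2-TZVP this step's barrier goes from 58.1 kcal/mol to 66.5 kcal/mol: by +8.4 kcal/mol. The 50 steps of its class computed alike show +6.9 kcal/mol in the median for that change, eight of ten between +5.2 kcal/mol and +10.1 kcal/mol: this step lies inside that span. What to allow for on a next step of this class computed alike: 3.2 kcal/mol around the barrier at B3LYP-D3(BJ)/def2-SVP with the class's median added, as in eight of ten or more of these steps. On this step itself the barrier at B3LYP-D3(BJ)/def2-SVP lies 8.4 kcal/mol from the one at ωB97M-V/def2-TZVP; the median added brings it to 65.0 kcal/mol, 1.5 kcal/mol away: within the allowance. This step belongs to the 50 steps counted.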